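Let us start with what is drawn on the board. One partner is `C[C:7](O)=[O:2]`: its carbon C7 carries a methyl group and a hydroxyl group and is double-bonded to O2. The other partner is `O[CH:5]=[CH2:3]`: C5 carries a hydroxyl group and one hydrogen, and it is double-bonded to the methylene carbon C3. The product is `C[C@@:7]1(O)[O:2][CH2:3][C@H:5]1O`, a ring of four atoms made of three carbons and one oxygen, with both hydroxyl groups and the methyl group still in place on their carbons.

Now the bonds. C7-C5 forms and O2-C3 forms. C5-C3 drops to a single bond, and C7-O2 drops to a single bond. At the transition state the reacting atoms make a ring of four atoms.

What would one say from the structures alone? The forecaster reasoned that two double bonds closing face to face across such a ring would be an orbitally forbidden process. It reasoned that the system would have to twist or separate charge. The forecaster argued that the pairing of atoms in the product would run against the natural match of nucleophile and electrophile, so that neither charge-separated species should be attractive. The forecaster therefore expected one continuous motion with no intermediate. It still expected the carbon-carbon bond to change before the carbon-oxygen bond, because the forecaster judged the carbonyl carbon to be the best acceptor present. The forecaster thought that rehybridising four atoms and giving up two pi bonds should cost a great deal of energy, and it expected a transition state midway along the bond changes.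

We now walk along the computed path, and two conventions come before any number. On energies, what follows is electronic energy at B3LYP-D3(BJ)/def2-SVP in the gas phase wherever nothing else is named, with each barrier counted from the complex of the two partners. On bonding, by bond order is meant the Wiberg bond order in the IAO basis, by charge the IAO charge.

We look at the two new contacts at the reactant end of the stretch. 1% into the stretch of the path in which the bonds change, the electronic energy at B3LYP-D3(BJ)/def2-SVP in the gas phase stands at 52.6 kcal/mol above the complex of the two partners; C7-C5 is 2.30 Å long (bond order 0.04), O2-C3 is 2.10 Å long (0.06).

Where does the top of the path lie? In the calculation, the transition state lies at 36% of the stretch of the path in which the bonds change. The climb to that point comes out as a barrier of 76.6 kcal/mol in electronic energy above the complex of the two partners at B3LYP-D3(BJ)/def2-SVP in the gas phase. A single-point energy on the same geometries gives a barrier of 74.8 kcal/mol in electronic energy above the complex of the two partners at ωB97M-V/def2-TZVP//B3LYP-D3(BJ)/def2-SVP in the gas phase. For the height, the blind forecast of 45.0 kcal/mol for the barrier in electronic energy above the complex of the two partners at B3LYP-D3(BJ)/def2-SVP in the gas phase was 31.6 kcal/mol too low. Concerning the place of the saddle point, the blind forecast that the transition state would be central holds: judged by how far the bond changes have come, the transition state is central.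

Do the two new bonds change together or one after the other? For the carbon-carbon contact, C7-C5 is half changed at 41% of the stretch of the path in which the bonds change, and for the carbon-oxygen contact, O2-C3 is half changed at 40% of that stretch. As to the sequence, the blind forecast that C7-C5 would change before O2-C3 along the path stays open: the calculation does not settle it. The forecast that the path would run in one stage holds: the path runs in one stage.

What remains is the product end of the stretch, and again we look at the same two distances across the ring. 100% into the stretch of the path in which the bonds change, the electronic energy at B3LYP-D3(BJ)/def2-SVP in the gas phase stands at 30.5 kcal/mol above the complex of the two partners; C7-C5 is 1.69 Å long (bond order 0.87), O2-C3 is 1.53 Å long (0.92).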